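The bonds to be made and broken can be read from the drawn reaction `C/[CH:3]=[CH:5]\N[C:9](C)(N)[CH:4]=O>>C[CH:3]([CH:4]=O)[CH:5]1N[C:9]1(C)N`: C9-C5 and C4-C3 form, and C9-C4 breaks. Steps of two public data sets, computed anew, with the same pattern of forming, breaking and order-changing bonds between the same elements make up its class.

The reactant is an open chain with no ring, and neither structure carries a formal charge. Its one carbon-carbon double bond joins C3 and C5. C3 bears a methyl group and a hydrogen, C5 bears a hydrogen and a nitrogen, and the double bond is drawn with that methyl group and that nitrogen on the same side. The nitrogen carries one hydrogen and links C5 to C9. C9 has four neighbours, none of them hydrogen: this nitrogen, a methyl group, an amino group and C4. C4 is the carbon of an aldehyde group, with one hydrogen and a double bond to oxygen. C3 and C4 are the two ends of a stretch of five atoms: C3, C5, the nitrogen, C9 and C4.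

In this step the aldehyde group goes over from C9 to C3, its carbon-oxygen double bond unchanged, and C5-C3 drops to a single bond. At the saddle point the reacting atoms C3, C4, C5 and C9 form a ring of four atoms. The carbon-nitrogen bonds at C5 and C9 stand in both structures as drawn. New in the product is a three-membered ring of C5, C9 and the nitrogen, closed by C9-C5, with the nitrogen still bearing its hydrogen. On this ring C9 bears its methyl and amino groups, and C3, attached to the ring at C5, now bears the aldehyde group, its methyl group and a hydrogen.

Electronic energies in the gas phase, barriers from the minimum at the reactant end of the path; both levels on geometries from B3LYP-D3(BJ)/def2-SVP. At M06-2X/def2-TZVP this step's barrier is 71.9 kcal/mol, at ωB97M-V/def2-TZVP 72.9 kcal/mol: a move by +1.0 kcal/mol. Its class, 256 steps computed alike, has a median of +0.8 kcal/mol for that change, with eight of ten from -0.4 kcal/mol to +2.1 kcal/mol: this step lies inside that span. What to allow for on a next step of this class computed alike: 1.3 kcal/mol around the barrier at M06-2X/def2-TZVP with the class's median added, as in eight of ten or more of these steps. For this step the sum is 72.7 kcal/mol and the barrier at ωB97M-V/def2-TZVP 72.9 kcal/mol: 0.2 kcal/mol apart, within the allowance; taken as it is, the barrier at M06-2X/def2-TZVP misses that at ωB97M-V/def2-TZVP by 1.0 kcal/mol; this step is itself among the 256 steps counted.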